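A: Begin with what the forecaster had in hand: the structures, the bonds that change, the level, the medium and the question. It had no calculated number of any kind.

B: Then let me see what it saw.

A: The step, as drawn, is `COC(=O)[C:6]1=[CH:9][C@H:7]2[C@@H]([Se]C)C[C@@H:1]1[O:3][C:2]2=O>>COC(=O)[C:6]1=[CH:1]C[C@H]([Se]C)[CH:7]=[CH:9]1.O=[C:2]=[O:3]`. The step drawn here, read from left to right, is a retro-Diels-Alder loss of carbon dioxide from the bicyclic adduct of a 2-pyrone and an alkene.

B: Read the left side for me.

A: The carbocycle of the adduct is a six-membered ring. C1 carries O3, C7 carries C2, and the carbonyl carbon C2 is joined to O3, so a bridge of two atoms spans C1 and C7. C6 carries the ester group and is double-bonded to C9. A methylselanyl group sits on the ring carbon next to C7.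

B: What has to change?

A: Two bonds break, C7-C2 and C1-O3, and the bridge leaves as carbon dioxide. O3-C2 rises to a double bond. C6-C1 rises to a double bond, C7-C9 rises to a double bond, and C9-C6 drops to a single bond.

B: What did the forecaster make of that?

A: The forecaster reasoned that the ester group should help stabilise the developing diene. It expected that help to bring the barrier down to the lower end of the range it assumed for the class.

B: And the geometry at the saddle point?

A: The forecaster pictured both bridging bonds as stretched there. It reasoned that the carbon-carbon bond should lag the carbon-oxygen bond slightly. The forecaster assumed that the extension of both bonds would be partial. It concluded that the transition state should be central.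

B: Now the calculation. What separates the two sides?

A: For the energies, energies are given in electronic energy at ωB97M-V/def2-TZVP//B3LYP-D3(BJ)/def2-SVP in the gas phase, unless something else is named, and a barrier is counted from the reactant at its lowest located minimum. The calculation arrives at a reaction energy in electronic energy between the separate, relaxed molecules of the two sides at ωB97M-V/def2-TZVP//B3LYP-D3(BJ)/def2-SVP in the gas phase that comes to -4.0 kcal/mol.

B: And the pass between them?

A: The saddle point stands at a 37.6 kcal/mol barrier in electronic energy above the reactant at its lowest located minimum at ωB97M-V/def2-TZVP//B3LYP-D3(BJ)/def2-SVP in the gas phase. The blind forecast of 30.0 kcal/mol for the barrier in electronic energy above the reactant at its lowest located minimum at ωB97M-V/def2-TZVP//B3LYP-D3(BJ)/def2-SVP in the gas phase was 7.6 kcal/mol too low.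

B: What kind of path leads there?

A: The path has a single stage. The saddle point has a single imaginary frequency of 545i cm-1. One convention for the rest: by bond order is meant the Wiberg bond order in the IAO basis, by charge the IAO charge, at B3LYP-D3(BJ)/def2-SVP. In the imaginary mode, C7-C2 makes up 63% of the stretching of the two breaking bonds in the imaginary mode, and C1-O3 makes up 37% of the stretching of the two breaking bonds in the imaginary mode.

B: Take the carbon-carbon bond.

A: The optimised structures have C7-C2 measuring 1.54 Å at the reactant end of the path and C7-C2 measuring 1.82 Å at the transition state. The forecast of 2.25 Å for C7-C2 was 0.43 Å too long.

B: The carbon-oxygen bond?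

A: The other bridging bond runs from C1-O3 measuring 1.45 Å at the reactant end of the path to C1-O3 measuring 2.11 Å at the transition state. The forecast of 2.10 Å for C1-O3 was 0.01 Å too short, which counts as a hit.

B: How do the bond orders stand at that point?

A: The bond order of C7-C2 at the transition state, 0.56, is larger than that of C1-O3, 0.30. C7-C2 has made 40% of its change in bond order at the transition state, and C1-O3 has made 67% of its change in bond order. At the transition state, C7-C2 is less advanced than C1-O3. Along the path C1-O3 changes before C7-C2.

B: The rest of the framework?

A: In the ring, the saddle point has a bond order of 1.28 for C7-C9 at the transition state, a bond order of 1.36 for C6-C1 and a bond order of 1.38 for C9-C6. The departing fragment shows a bond order of 1.50 for O3-C2.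

B: Charges on the bridge?

A: O3 carries -0.34 e on O3 at the reactant end of the path and then -0.43 e on O3 at the transition state. C2 has 0.51 e on C2 at the reactant end of the path and then 0.53 e on C2 at the transition state.

B: How even is the breaking, and where does the saddle point lie on the path?

A: The calculation assigns a synchronicity of 0.75 at the transition state. On average the two breaking bonds stand at 53% of their change in bond order at the transition state. The blind forecast that the transition state would be central holds: the saddle point is central.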